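Student: In `COc1cccc([C:8]#[N+:6][CH-:5][C:2](C)=[CH2:9])c1>>COc1cccc([C:8]2=[N:6][CH:5]=[C:2](C)[CH2:9]2)c1`, which bonds change, and how high is the barrier?

Tutor: Let us start with the bonds. C8-C9 has to form, and no bond breaks outright. The chain runs C8, N6, C5, C2, C9, and its two ends are the atoms that join. The product has a five-membered ring. Along the chain, C2-C9 drops to a single bond and C5-C2 rises to a double bond. C8-N6 is drawn triple on the left and double on the right, while C5-N6 is drawn single on both sides.

Now look at what sits on these atoms. C8 bears the aryl ring with its methoxy group, C2 bears a methyl group, C5 bears one hydrogen, and C9 is a methylene end. N6 carries a formal plus charge and C5 a formal minus charge.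

The step drawn here, read from left to right, is a 1,5-electrocyclisation of a C-vinyl nitrile ylide.

To follow the changes along the path, we need two definitions: bond orders are Wiberg bond orders in the IAO basis and charges are IAO charges, at B3LYP-D3(BJ)/def2-SVP.

How close are the two ends at the transition state? The calculation finds C8-C9 at 2.45 Å at the transition state, and the path closes with C8-C9 at 1.51 Å at the product end of the path. How far has the new bond come by then? The optimised structure has a bond order of 0.31 for C8-C9 at the transition state. C8-C9 has covered 25% of the way to its product bond order. Where does that leave the transition state between reactant and product? The transition state is early.

What do the bonds of the chain look like at that point? Among the carbons we find a bond order of 1.30 for C5-C2 at the transition state and a bond order of 1.55 for C2-C9. On either side of N6 there is a bond order of 1.86 for C8-N6 and a bond order of 1.41 for C5-N6.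

You may also ask what happens to the charge on the two joining carbons. C8 carries a charge of -0.05 e on C8 at the reactant end of the path, and then a charge of 0.03 e on C8 at the transition state. C9 carries a charge of -0.33 e on C9 at the reactant end of the path, and then a charge of -0.34 e on C9 at the transition state.

Is there a resting point on the way to the ring? The path has a single stage.

That brings us to your second question, the energy. Here, the level is ωB97M-V/def2-TZVP//B3LYP-D3(BJ)/def2-SVP in the gas phase and the energies are given in electronic energy with zero-point energy, unless something else is named; a barrier is counted from the reactant at its lowest located minimum. The climb to the ring closure comes out as a barrier in electronic energy with zero-point energy above the reactant at its lowest located minimum at ωB97M-V/def2-TZVP//B3LYP-D3(BJ)/def2-SVP in the gas phase that comes to 9.7 kcal/mol. And where does the step end? The calculation puts its end at a reaction energy of -49.2 kcal/mol in electronic energy with zero-point energy between the separate, relaxed molecules of the two sides at ωB97M-V/def2-TZVP//B3LYP-D3(BJ)/def2-SVP in the gas phase.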